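Task: follow the step below along its path and give the height of its barrier.

The step is drawn as `Fc1cc(F)cc(C[S@@H+:1][SiH2-:4])c1>>Fc1cc(F)cc(C[S:1][SiH3:4])c1`. On the left, S1 carries three groups: H1, Si4 and a methylene group. That methylene group leads to a six-membered benzene ring with two fluorine atoms, each meta to it. Sulfur and silicon are the two reacting heavy atoms, and no atom of the ring carries a label. Si4 bears two further hydrogens besides its bond to S1. S1 has a formal positive charge and Si4 a formal negative one. On the right both atoms are neutral, S1 holds the methylene group and Si4, and Si4 bears three hydrogens, the former H1 among them. The ring, its fluorine atoms and the methylene group are drawn alike on both sides of the arrow. S1 and Si4 are joined by a single bond in both drawings. H1 is the one atom that changes its neighbour, so the drawing asks for two bond changes: Si4-H1 forms and S1-H1 breaks.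

As drawn, from left to right, this step is a shift of a hydrogen from sulfur to silicon in the Lewis adduct of a silylene with a single thiol molecule, the second half of the insertion into the S-H bond, computed in the gas phase.

Along the path the atom to watch is H1, and the two bonds to read are S1-H1 and Si4-H1. For the energies that follow, here the level is B3LYP-D3(BJ)/def2-SVP in the gas phase, energies are told in electronic energy and a barrier is measured from the minimum at the reactant end of the path, save where something else is named. For the two bonds at H1, the bond orders are of Wiberg's kind, in the IAO basis. In the calculation, 6% of the way along the stretch of the path in which the bonds change, the electronic energy at B3LYP-D3(BJ)/def2-SVP in the gas phase lies 9.5 kcal/mol above the minimum at the reactant end of the path; Si4-H1 measures 2.26 Å (bond order 0.07), S1-H1 measures 1.37 Å (0.90).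

Where does the transition state lie? The transition state is reached at 60% of the stretch of the path in which the bonds change.

How high does the path stand there? The calculation gives a 14.0 kcal/mol barrier at B3LYP-D3(BJ)/def2-SVP in the gas phase, in electronic energy, above the minimum at the reactant end of the path. Right beside it stands an 18.0 kcal/mol barrier at ωB97M-V/def2-TZVP//B3LYP-D3(BJ)/def2-SVP in the gas phase, in electronic energy, above the minimum at the reactant end of the path.

How far have the bond changes come at that saddle point? Judged by how far the bond changes have come at the transition state, 57% on average (under 40% early, over 60% late), the transition state is central; the per cent of the stretch says where it lies on the way, which is another measure. Along the path the bonds change in one stage.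

What do S1-H1 and Si4-H1 measure at the transition state? On the computed path, 60% of the way along the stretch of the path in which the bonds change, the electronic energy at B3LYP-D3(BJ)/def2-SVP in the gas phase lies 14.0 kcal/mol above the minimum at the reactant end of the path; Si4-H1 measures 1.66 Å (bond order 0.53), S1-H1 measures 1.62 Å (0.44).

Beyond the saddle point, S1-H1 and Si4-H1 are again the bonds to read. On the same path, 92% of the way along the stretch of the path in which the bonds change, the electronic energy at B3LYP-D3(BJ)/def2-SVP in the gas phase lies 8.6 kcal/mol above the minimum at the reactant end of the path; Si4-H1 measures 1.52 Å (bond order 0.84), S1-H1 measures 1.97 Å (0.13).

The path goes on beyond the point at 92% of that stretch: the energy there is still 54.4 kcal/mol above the minimum at the product end of the path. The step as a whole has a -45.8 kcal/mol reaction energy at B3LYP-D3(BJ)/def2-SVP in the gas phase, in electronic energy, between the minima at the two ends of the path.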